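`[C@H]12C(=O)C(C)=CC[C@@]2([OH:1])[C@@H](CC[C@H]1C(C)C)C.C[C:2](=O)[n+:6]1ccc(cc1)N(C)C.C(C(C)C)([O-:5])=O`

At the saddle point of this step, which oxygen holds H1?

The reaction as drawn is `[C@H]12C(=O)C(C)=CC[C@@]2([OH:1])[C@@H](CC[C@H]1C(C)C)C.C[C:2](=O)[n+:6]1ccc(cc1)N(C)C.C(C(C)C)([O-:5])=O>>[O:1]([C:2](=O)C)[C@@]12CC=C(C([C@H]1[C@H](C(C)C)CC[C@H]2C)=O)C.C(C(C)C)(=O)[OH:5].c1[n:6]ccc(c1)N(C)C`

The drawing shows an acyl transfer from an acyl pyridinium ion to an alcohol, with a carboxylate taking the proton.

What must change between the two sides? O1-C2 forms and H1-O5 forms. C2-N6 breaks and O1-H1 breaks. C2 exchanges N6 for O1 as its partner, and H1 exchanges O1 for O5.

What stands around these atoms? The substrate is built of two fused six-membered rings. O1 is the oxygen of its hydroxyl group, on a fusion carbon that carries no hydrogen. One neighbour of that carbon bears a methyl group, and the other fusion carbon is attached to the ring ketone. C2 is the carbonyl carbon of the acetyl group, with a methyl group beside it. N6 is the ring nitrogen of the acetyl dimethylaminopyridinium and carries the positive formal charge, and the dimethylamino group stands opposite it on the ring. O5 is an oxygen of the isobutyrate, which carries the negative formal charge.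

How long are the changing bonds at the saddle point, and how close is C2 to each partner? The computed structure shows O1-C2 of length 1.76 Å and H1-O5 at 1.03 Å and C2-N6 at 1.58 Å and O1-H1 at 1.55 Å at the saddle.

What can these distances be measured against? For the breaking bonds, the yardstick is a C2-N6 distance of 1.46 Å in the path's first minimum and an O1-H1 distance of 1.00 Å in the path's first minimum. For the forming bonds, the computation returns O1-C2 of length 1.36 Å at the path's product end and an H1-O5 distance of 0.98 Å at the product end of the path.

How much bonding do the distances at the saddle point carry? Here, GFN2-xTB yielded the Wiberg bond orders. The two bonds at C2 show O1-C2 with a bond order of 0.53 in the transition structure and C2-N6 with a bond order of 0.74. The two bonds at H1 show H1-O5 with a bond order of 0.71 and O1-H1 with a bond order of 0.12.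

How high is this saddle point? Now to the energy: values are gas-phase electronic energy, counted from the path's first minimum; at the reactant end the molecules form a single complex. Both energies and geometries come from OrbMol v2, a neural network potential. The potential imitates ωB97M-V/def2-TZVPD. Every electronic energy includes a correction from a small network trained on similar steps at the potential's target DFT level. This step has a barrier that comes to 15.8 kcal/mol. One arrangement and conformer of the partners was followed, and a lower one may exist.

Where does the step finish? The calculation arrives at a reaction energy of -8.5 kcal/mol from one end of the path to the other, the products lying together as one complex. Zero-point energy is not part of the electronic energies, while a hydrogen moves in this step. At the end of this path the pyridine has left the carbon; a shallow tetrahedral adduct on the way is not ruled out at the reference level.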